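`N[CH2:8][C:7](=O)[O:4][CH:5]=O`

Two bonds have to break here, C8-C7 and C5-O4, and one new bond, C8-C5, has to form. The whole change is `N[CH2:8][C:7](=O)[O:4][CH:5]=O>>N[CH2:8][CH:5]=O.O=[C:7]=[O:4]`. The reactant `N[CH2:8][C:7](=O)[O:4][CH:5]=O` is a mixed anhydride: C7 is the carbonyl carbon that carries the aminomethyl carbon C8, O4 is the bridging oxygen, and C5 is the formyl carbon on the other side of that bridge. In the products, C8 is bonded to C5 in the amino aldehyde `NCC=O`, and C7 and O4 belong to carbon dioxide, `O=[C:7]=[O:4]`. C7-O4 is drawn single in the reactant and rises to a double bond in the product.

The four reacting atoms C8, C7, O4 and C5 form a ring of four atoms at the saddle point. C8 has an amino group as its neighbour, C5 bears its own carbonyl oxygen and a hydrogen. What does that small ring look like at the saddle point? How far apart are the atoms of each changing bond, and how much of each change has been made there?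

For the two carbon-carbon distances the calculation gives a clear reading: C8-C5 at the transition state, 2.15 Å, and C8-C7, 2.15 Å, are about the same. The carbon-oxygen bond that breaks appears with C5-O4 measuring 1.81 Å at the transition state.

Distances alone say nothing about shares of change, and for that bond orders are needed; by bond order is meant the Wiberg bond order in the IAO basis, by charge the IAO charge, at B3LYP-D3(BJ)/def2-SVP on the data set's geometries. On the bond that forms, the calculation finds that C8-C5 stands at 31% of its change in bond order at the transition state. On the two that break, C8-C7 stands at 63% of its change in bond order, and C5-O4 stands at 64% of its change in bond order. Set against each other, at the transition state, C8-C5 is less advanced than C8-C7, and at the transition state, C5-O4 is further along than C8-C5. What about the bond that stays inside the carbon dioxide unit? There the calculation gives a bond order of 1.44 for C7-O4 at the transition state. Does the saddle point look like one side or the other? By the calculation, the transition state is central.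

How is the charge spread over the ring? The calculation puts -0.25 e on C8 at the transition state and 0.31 e on C5.

Now the energies, with the convention given once: barriers are counted from the reactant as the data set optimised it on its own; unless something else is named they are given in electronic energy, in the gas phase, at B3LYP-D3/TZVP. The RGD1 data set gives the energies, at B3LYP-D3/TZVP; ours, on the set's geometries, are the bond orders and charges, at B3LYP-D3(BJ)/def2-SVP; the set assigned the saddle point to this reaction with a trained classifier, and it reports no path followed from it at a DFT level. How high is the climb for a ring of four atoms like this? The calculation gives a barrier of 68.0 kcal/mol in electronic energy at B3LYP-D3/TZVP in the gas phase (above the reactant as the data set optimised it on its own). How do the two sides compare? The calculation gives a -9.5 kcal/mol reaction energy in electronic energy at B3LYP-D3/TZVP in the gas phase (between the molecules of the two sides, each as the data set optimised it on its own). For the way back, from the amino aldehyde and carbon dioxide, the calculation gives a reverse barrier in electronic energy at B3LYP-D3/TZVP in the gas phase (above the separate products, each as the data set optimised it on its own) that comes to 77.5 kcal/mol.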